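`[CH3:5][OH:3].C1COC(C[CH:7]=[O:2])O1`

You have a hydroxyl group on C5 and an aldehyde group at C7 in this pair: `[CH3:5][OH:3].C1COC(C[CH:7]=[O:2])O1>>[CH2:5]=[O:3].C1COC(C[CH2:7][OH:2])O1`. As drawn, from left to right, this step is an uncatalysed transfer of two hydrogens from an alcohol to a carbonyl group. What is the alcohol? It is methanol, `[CH3:5][OH:3]`: C5 carries O3 and three hydrogens, one of them H5, and O3 carries H3. What is the carbonyl partner? It is the aldehyde `[O:2]=[CH:7]CC1OCCO1`, where C7 carries one hydrogen, a double bond to O2 and a methylene group. That methylene group ends at a five-membered ring of three carbons and two oxygens, joined through the carbon that stands between the two ring oxygens. Which bonds change? H5 passes from carbon to carbon: H5-C5 breaks and H5-C7 forms. H3 passes from oxygen to oxygen: O3-H3 breaks and H3-O2 forms. C5-O3 rises to a double bond, and C7-O2 drops to a single bond. What do you have on the product side? You have formaldehyde, `C=O`, and the alcohol `[OH:2][CH2:7]CC1OCCO1`, with its hydroxyl group on C7. As its zero a barrier has the separated molecules; nothing was optimised in a solvent model: the gas-phase geometries are kept, and the energy in such a model is computed on them as they are; the level is B3LYP-D3(BJ)/def2-SVP throughout, and the kind of energy is electronic. For this step the calculation gives a barrier of 19.8 kcal/mol in the gas phase and of 22.4 kcal/mol in a conductor-like polarizable continuum model of acetonitrile: the change of medium shifts the barrier by +2.6 kcal/mol. Across the 249 steps counted in this class, the shifts centre on a median of +2.4 kcal/mol, with eight of ten inside +1.7 kcal/mol to +3.0 kcal/mol; this step is one of the counted; it lies within that span. As for a further step of this class, its barrier in the gas phase plus 2.4 kcal/mol stands for the one in the conductor-like model of acetonitrile; the margin on that is 0.7 kcal/mol, the span's greatest distance from the median; the margin speaks of the shift alone and leaves open whether the continuum model is right. Carried out on this step, the rule gives 19.8 kcal/mol plus 2.4 kcal/mol, that is 22.2 kcal/mol; computed in the conductor-like model of acetonitrile, the barrier is 22.4 kcal/mol; the two lie 0.2 kcal/mol apart, inside the margin; the barrier in the gas phase, left as it is, lies 2.6 kcal/mol from the value computed in the conductor-like model of acetonitrile. With the geometries unchanged, a better level, ωB97M-V/def2-TZVP, gives this step a gas-phase barrier of 29.3 kcal/mol.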